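`Fc1ccc([N:6]=[N+:1]=[N-:7])cc1.N#C[C:9](C#N)=[CH2:4]`

The question is which quantity changes along with the barrier when one group of this azide addition is exchanged. The position that varies is the group on N6, and six groups are tried there: 4-fluorophenyl, cyanomethyl, 4-chlorophenyl, 3-fluorophenyl, trimethylsilyl and 4-(methylthio)phenyl.

The reaction of the 4-fluorophenyl member, as drawn, is `Fc1ccc([N:6]=[N+:1]=[N-:7])cc1.N#C[C:9](C#N)=[CH2:4]>>N#C[C:9]1(C#N)[N:6](c2ccc(F)cc2)[N:1]=[N:7][CH2:4]1`. The azide is a chain of three nitrogens, N6, N1 and N7, with a formal plus charge on N1 and a formal minus charge on N7. Its partner, the same in all six members, is `[CH2:4]=[C:9](C#N)C#N`, with two cyano groups on C9 and a methylene end at C4. Two bonds form: N6-C9 and N7-C4. C9-C4 drops to a single bond, and N6-N1 drops to a single bond. At the transition state the reacting atoms form a ring of five atoms in every member. In the drawn product, N6, N1, N7, C4 and C9 make a ring of five atoms with a double bond between N1 and N7, and the varied group stays on N6.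

That group therefore sits directly on one of the atoms that take up a new bond. Four members bond N6 to a carbon of a phenyl ring. In the 4-fluorophenyl, 4-chlorophenyl and 4-(methylthio)phenyl members, the fluorine, chlorine or methylthio group stands on the ring carbon opposite that carbon. In the 3-fluorophenyl member, `[N-:7]=[N+:1]=[N:6]c1cccc(F)c1`, the fluorine stands next but one to it. In the cyanomethyl member, `N#CC[N:6]=[N+:1]=[N-:7]`, N6 bears a methylene carbon that carries a cyano group. In the trimethylsilyl member, `C[Si](C)(C)[N:6]=[N+:1]=[N-:7]`, N6 bears silicon.

How high are the barriers? For the comparison, unless something else is named, an energy here is an electronic energy at ωB97M-V/def2-TZVP on geometries from B3LYP-D3(BJ)/def2-SVP in the gas phase and a barrier is counted from the separated molecules. Taking the cyanomethyl member beside the 4-fluorophenyl member, the barrier in electronic energy above the separated molecules at ωB97M-V/def2-TZVP//B3LYP-D3(BJ)/def2-SVP in the gas phase for the cyanomethyl member, 19.4 kcal/mol, is higher than that for the 4-fluorophenyl member, 17.3 kcal/mol. The next pair brings the two remaining halogen members: the barrier in electronic energy above the separated molecules at ωB97M-V/def2-TZVP//B3LYP-D3(BJ)/def2-SVP in the gas phase for the 4-chlorophenyl member, 17.9 kcal/mol, and that for the 3-fluorophenyl member, 18.3 kcal/mol, are about the same. The trimethylsilyl member stands beside the 4-(methylthio)phenyl member, and the barrier in electronic energy above the separated molecules at ωB97M-V/def2-TZVP//B3LYP-D3(BJ)/def2-SVP in the gas phase for the trimethylsilyl member, 17.3 kcal/mol, and that for the 4-(methylthio)phenyl member, 16.8 kcal/mol, are about the same. The six barriers cover a range of 2.6 kcal/mol between the lowest and the highest value of the barrier in electronic energy above the separated molecules at ωB97M-V/def2-TZVP//B3LYP-D3(BJ)/def2-SVP in the gas phase in the series.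

Does the reaction energy change along with the barrier? In rising order of the reaction energy in electronic energy between the separate, relaxed molecules of the two sides at ωB97M-V/def2-TZVP//B3LYP-D3(BJ)/def2-SVP in the gas phase: the cyanomethyl member, -20.9 kcal/mol, and the 4-(methylthio)phenyl member, -20.5 kcal/mol, and the 3-fluorophenyl member, -20.2 kcal/mol, and the 4-chlorophenyl member, -20.0 kcal/mol, and the 4-fluorophenyl member, -20.0 kcal/mol, about the same; the trimethylsilyl member, -18.8 kcal/mol.

How far has each new bond come at the transition state? For this question, the bond orders are of Wiberg's kind, in the IAO basis, at B3LYP-D3(BJ)/def2-SVP. N6-C9 has covered 29% of the way to its product bond order at the transition state of the trimethylsilyl member, and N7-C4 has covered 54% of the way to its product bond order. The transition state of the trimethylsilyl member is central. Among the members with a phenyl ring, N6-C9 has covered 21% of the way to its product bond order at the transition state of the 4-(methylthio)phenyl member, and N7-C4 has covered 51% of the way to its product bond order. The transition state of the 4-(methylthio)phenyl member is early.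

Now the distances themselves. The members with a substituent opposite N6 show 2.37 Å for N6-C9 and 1.88 Å for N7-C4 at the transition state of the 4-(methylthio)phenyl member, 2.34 Å for N6-C9 and 1.88 Å for N7-C4 at the transition state of the 4-fluorophenyl member and 2.33 Å for N6-C9 and 1.88 Å for N7-C4 at the transition state of the 4-chlorophenyl member. The other three members show 2.32 Å for N6-C9 and 1.87 Å for N7-C4 at the transition state of the 3-fluorophenyl member, 2.23 Å for N6-C9 and 1.84 Å for N7-C4 at the transition state of the trimethylsilyl member and 2.23 Å for N6-C9 and 1.89 Å for N7-C4 at the transition state of the cyanomethyl member. Does the barrier go along with the N6-C9 distance at the transition state?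

Among the six members, in every pair that differs in both, except the trimethylsilyl member beside the 4-chlorophenyl or the 3-fluorophenyl member, the lower barrier in electronic energy above the separated molecules at ωB97M-V/def2-TZVP//B3LYP-D3(BJ)/def2-SVP in the gas phase goes with the longer N6-C9 distance at the transition state; in one further pair the barrier differs though that distance does not.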